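What happens to the atoms when this nitrone meets this alkyne, and how much does the barrier of the step depend on the kind of calculation?

Let us begin with the drawing: `CC(=O)/[CH:6]=[N+:5](/C)[O-:7].C[C:4]#[C:3]CO>>CC(=O)[C@H:6]1[N:5](C)[O:7][C:4](C)=[C:3]1CO`.

As drawn, from left to right, this step is a 1,3-dipolar cycloaddition of a nitrone to an alkyne.

Take the nitrone. Its reacting chain runs C6, N5, O7, with a double bond between C6 and N5. C6 carries one hydrogen and an acetyl group, whose carbonyl carbon is bonded directly to C6. N5 carries a methyl group and a formal positive charge. O7 is bonded to N5 alone and carries a formal negative charge.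

Now take the alkyne, a chain of four carbons. Its reacting atoms are C3 and C4, joined by a triple bond, and neither bears a hydrogen. C4 carries a methyl group. C3 carries a hydroxymethyl group, with the hydroxyl on the carbon next to C3.

Next, pair the ends as the labels direct. C6 of the nitrone bonds to C3, the alkyne carbon with the hydroxymethyl group, and O7 bonds to C4, the alkyne carbon with the methyl group. Two bonds form in this step, C6-C3 and O7-C4. C6-N5 drops to a single bond, and C3-C4 drops to a double bond.

The product has a new ring of five atoms, in which N5 and O7 stand side by side and C3-C4 is the one double bond. C6 now bears hydrogen, the acetyl group, N5 and C3, and it is a stereocentre. Both formal charges are gone.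

Geometries from B3LYP-D3(BJ)/def2-SVP; on them electronic energies in the gas phase, barriers from the separated molecules.

Between B3LYP/def2-SVP and B3LYP-D3(BJ)/def2-SVP this step's barrier moves by -9.1 kcal/mol: from 16.0 kcal/mol to 6.9 kcal/mol.

Of its class 194 steps are computed alike: for them that move has a median of -7.7 kcal/mol, and eight of ten lie between -9.1 kcal/mol and -6.1 kcal/mol: this step lies at the lower edge of that span.

In eight of ten or more of these steps the class's median, added to the barrier at B3LYP/def2-SVP, gave the barrier at B3LYP-D3(BJ)/def2-SVP to within 1.6 kcal/mol: on a next step of the class computed alike allow for that much.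

This step's own sum, 8.3 kcal/mol, misses its barrier at B3LYP-D3(BJ)/def2-SVP by 1.4 kcal/mol: within the allowance.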